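At the reactant end of the path, before any bond has started to change, the whole substrate is one open chain, `C=C/C=C/COC/C=C/Cl`. With the reacting atoms labelled, the step as drawn is `Cl/[CH:7]=[CH:1]/COC/[CH:4]=[CH:2]/[CH:9]=[CH2:8]>>Cl[C@H:7]1[CH2:8][CH:9]=[CH:2][C@@H:4]2COC[C@@H:1]21`. As drawn, from left to right, this step is an intramolecular Diels-Alder reaction.

Reading this as I read any substrate on a route plan, I start at the unsubstituted end of the chain. C8 is a methylene end, double-bonded to C9. C9 is joined by a single bond to C2, and C2 is double-bonded to C4. Those four carbons are the diene. C9 and C2 each carry one hydrogen. C4 carries one hydrogen and a methylene group. That methylene is bonded to an ether oxygen, and the oxygen to a second methylene, which is bonded to C1. So three atoms, carbon, oxygen and carbon, link C4 to C1. C1 is double-bonded to C7, and C7 bears the chlorine, which makes this second alkene a chloroalkene with its halogen on the carbon that is not attached to the tether. Both the C2-C4 and the C7-C1 double bonds are drawn trans.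

Of the four carbons that take up new bonds, C8 has no substituent, C4 and C1 each carry a tether methylene, and C7 carries the chlorine.

Two bonds form: C8-C7 and C4-C1. Nothing in the drawing breaks outright, and the other changes are changes of order. C7-C1 drops to a single bond. C8-C9 drops to a single bond. C2-C4 drops to a single bond. C9-C2 rises to a double bond. The bonds to the oxygen and to the two tether methylene groups are the same at both ends of the path.

The product, `Cl[C@H:7]1[CH2:8][CH:9]=[CH:2][C@@H:4]2COC[C@@H:1]21`, has two rings that share the C4-C1 bond. A six-membered carbon ring runs through C7, C8, C9, C2, C4 and C1, with its one double bond at C9-C2. A five-membered ring runs through C1, a methylene, the oxygen, a methylene and C4, and the tether supplies three of its atoms. C8 is now a ring methylene between C7 and C9. The chlorine stays on C7, which is bonded to C8 and C1. C7, C4 and C1 are drawn as defined stereocentres.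

At B3LYP-D3(BJ)/def2-SVP in the gas phase: electronic energies, counted from the minimum at the reactant end of the path; a bond's progress is the share made of its change in Wiberg bond order between the path's two ends. The step has a barrier of 21.0 kcal/mol and a reaction energy of -42.1 kcal/mol. At the saddle point C8-C7 measures 2.25 Å (bond order 0.36) and C4-C1 measures 2.26 Å (bond order 0.33). The 166 steps of its class, computed alike, have a median of 35% for how far the two forming bonds have come at the saddle point, and eight of ten lie between 33% and 38%; here it is 35% on the mean: this step lies inside that span. These steps split at their median reaction energy, -36.3 kcal/mol: the more downhill half has its saddle points at a median of 34%, the other half at 37%: in this class the bonds have come less far at the saddle points of the more downhill steps; this step is of the more downhill half. Its class beside two others computed alike, in the order of their median reaction energies; each gives that median and the median of how far the bonds have come at the saddle points: this step's class, 166 steps: -36.3 kcal/mol, 35%; a 4 pi electrocyclic ring closure of a pentadienyl cation, 43 steps: -19.5 kcal/mol, 29%; a 1,3-dipolar cycloaddition of nitrous oxide to an alkene, 71 steps: +0.9 kcal/mol, 42%. In this step's class the bonds have come within 3 points of the class's median in eight of ten or more of the steps: so much to allow for on a next step of the class; less far the more downhill that next step is. At the more reliable ωB97M-V/def2-TZVP the median reaction energy for the 1,3-dipolar cycloaddition of nitrous oxide to an alkene would be about -5 kcal/mol in place of +0.9 kcal/mol, so over half of the steps counted for it are downhill, not uphill.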